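`C/[CH:7]=[CH:1]/[CH:9]=[CH:2]/C#N.N#C[C:6]#[CH:3]`

Six atoms make up the ring in which the bonds change: C7, C1, C9 and C2 of the diene `C/C=C/C=C/C#N`, and C6 and C3 of the alkyne `C#CC#N`. Written with labels, the step is `C/[CH:7]=[CH:1]/[CH:9]=[CH:2]/C#N.N#C[C:6]#[CH:3]>>C[C@@H:7]1[CH:1]=[CH:9][C@H:2](C#N)[C:6](C#N)=[CH:3]1`. C7 bears the methyl group, while C2 and C6 each bear a cyano group. C7-C3 forms and C2-C6 forms. C1-C9 rises to a double bond. C7-C1 drops to a single bond, C9-C2 drops to a single bond, and C6-C3 drops from a triple to a double bond. The product `C[C@@H]1C=C[C@H](C#N)C(C#N)=C1` is a cyclohexadiene.

How high is the saddle point of this step? The question is not yet complete. Which kind of energy is meant, counted from where, and by which method? A convention has to come before any number: unless something else is named, an energy here is an electronic energy at ωB97M-V/def2-TZVP on geometries from B3LYP-D3(BJ)/def2-SVP in the gas phase, and a barrier is counted from the separated molecules. Under that convention the calculation finds a barrier of 23.1 kcal/mol in electronic energy above the separated molecules at ωB97M-V/def2-TZVP//B3LYP-D3(BJ)/def2-SVP in the gas phase.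

What does the vibrational ground state do to this? With it included, the answer is a barrier of 24.0 kcal/mol in electronic energy with zero-point energy above the separated molecules at ωB97M-V/def2-TZVP//B3LYP-D3(BJ)/def2-SVP in the gas phase. The enthalpy of activation is the enthalpy of the transition state minus that of the starting molecules, thermal contributions included. For this step it comes out as a barrier of 23.2 kcal/mol in enthalpy above the separated molecules at ωB97M-V/def2-TZVP//B3LYP-D3(BJ)/def2-SVP in the gas phase.

And the free energy? Here the computed answer is a barrier of 35.4 kcal/mol in free energy (harmonic, 1 atm) above the separated molecules at ωB97M-V/def2-TZVP//B3LYP-D3(BJ)/def2-SVP in the gas phase. Against the bare energy, going from electronic energy to free energy (harmonic, 1 atm) at B3LYP-D3(BJ)/def2-SVP in the gas phase raises the barrier, counted from the separated molecules, by 12.4 kcal/mol. Does the handling of the softest vibrations matter? Treated the other way, they lead to a barrier of 35.7 kcal/mol in free energy (low modes after Grimme, 1 atm) above the separated molecules at ωB97M-V/def2-TZVP//B3LYP-D3(BJ)/def2-SVP in the gas phase.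

What do other methods say about the very same geometries? Set side by side, on the geometries optimised at B3LYP-D3(BJ)/def2-SVP, the saddle point's and those of the minima on both sides, the barrier in electronic energy above the separated molecules in the gas phase comes to 16.3 kcal/mol at B3LYP-D3(BJ)/def2-SVP, 24.0 kcal/mol at B3LYP/6-31G(d), 22.5 kcal/mol at M06-2X/def2-TZVP, 14.7 kcal/mol at PBE0-D3(BJ)/def2-SVP and 23.1 kcal/mol at ωB97M-V/def2-TZVP. Measured against the method that produced the geometries, in electronic energy in the gas phase, the change from B3LYP-D3(BJ)/def2-SVP to B3LYP/6-31G(d)//B3LYP-D3(BJ)/def2-SVP raises the barrier, counted from the separated molecules, by 7.7 kcal/mol. Likewise, in electronic energy in the gas phase, the change from B3LYP-D3(BJ)/def2-SVP to M06-2X/def2-TZVP//B3LYP-D3(BJ)/def2-SVP raises the barrier, counted from the separated molecules, by 6.3 kcal/mol. For the remaining functional, in electronic energy in the gas phase, the change from B3LYP-D3(BJ)/def2-SVP to PBE0-D3(BJ)/def2-SVP//B3LYP-D3(BJ)/def2-SVP lowers the barrier, counted from the separated molecules, by 1.6 kcal/mol.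

One question on the free energy is still open: to which standard state does it refer? At the other standard state the same saddle point has a barrier of 33.6 kcal/mol in free energy (harmonic, 1 M) above the separated molecules at ωB97M-V/def2-TZVP//B3LYP-D3(BJ)/def2-SVP in the gas phase.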